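`N#Cc1ccc([C:8](/[CH:5]=[CH:7]\[CH:1]=[CH2:2])=[CH2:9])cc1>>N#Cc1ccc([C:8]2=[CH:5][CH:7]=[CH:1][CH2:2][CH2:9]2)cc1`

`c1ccc(O[C:8](/[CH:5]=[CH:7]\[CH:1]=[CH2:2])=[CH2:9])cc1>>c1ccc(O[C:8]2=[CH:5][CH:7]=[CH:1][CH2:2][CH2:9]2)cc1`

The two reactions drawn here belong to one class: read from left to right, each is a 6 pi electrocyclic ring closure.

The one change between the two structures is the group on C8. The 4-cyanophenyl member carries a benzene ring bonded to C8 through carbon, with a cyano group para to that point of attachment. The phenoxy member carries a phenyl ring bonded to C8 through oxygen. The rest of each molecule is the same open-chain triene: the chain runs C9, C8, C5, C7, C1, C2, with double bonds drawn at C8-C9, C7-C5 and C2-C1, and with methylene carbons at both ends.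

In each reaction the two chain ends join: C2-C9 forms and closes the ring. No bond breaks. In the same step C8-C9 drops to a single bond, C7-C5 drops to a single bond, and C2-C1 drops to a single bond, while C5-C8 rises to a double bond and C1-C7 rises to a double bond.

C8 takes no part in the new single bond, but it is bonded directly to C9, so the changed group sits next to an atom of the forming bond. The products are cyclohexadienes, rings of six carbons with two conjugated double bonds and two neighbouring methylene groups. In each product, the group stands on a double-bond carbon of the ring.

A gap is called only where it is larger than 1.0 kcal/mol; no structure is optimised anew for either level: the geometries are those of B3LYP-D3(BJ)/def2-SVP; the numbers compared are electronic energies in the gas phase; both members' barriers are counted from the reactant at its lowest located minimum.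

For the 4-cyanophenyl member the barrier at M06-2X/def2-TZVP is 26.7 kcal/mol, for the phenoxy member it is 29.5 kcal/mol, a gap of 2.8 kcal/mol with the 4-cyanophenyl member as the lower.

At ωB97M-V/def2-TZVP one finds a barrier of 27.0 kcal/mol for the 4-cyanophenyl member and of 29.3 kcal/mol for the phenoxy member: the two lie 2.3 kcal/mol apart, and the 4-cyanophenyl member has the lower barrier.

Going from M06-2X/def2-TZVP to ωB97M-V/def2-TZVP, the barrier of the 4-cyanophenyl member moves by +0.3 kcal/mol, that of the phenoxy member by -0.2 kcal/mol; the gap, the phenoxy member's barrier less the 4-cyanophenyl member's, goes from +2.8 kcal/mol to +2.3 kcal/mol: a move of 0.5 kcal/mol.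

Over 108 counted pairs, made of 88 reactions of this class, the same change of level moves a barrier by 0.2 kcal/mol in the median and a pair's gap by 0.3 kcal/mol, sizes without sign; eight of ten gaps move by 0.4 kcal/mol or less; the order that is called at M06-2X/def2-TZVP, in 64 pairs, stands at ωB97M-V/def2-TZVP in 50, is turned round in none and is too close to call in 14; this pair is among those counted.

For a further pair of this class, the gap at ωB97M-V/def2-TZVP is usually found within 0.4 kcal/mol of the gap at M06-2X/def2-TZVP; the barriers themselves move no further in this class: 0.2 kcal/mol in the median against 0.3 kcal/mol; none of these numbers says how accurate either level is.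

This pair's own move of the gap, 0.5 kcal/mol, lies beyond the 0.4 kcal/mol that covers eight cases of ten; the order of the two holds, with the 4-cyanophenyl member the lower at M06-2X/def2-TZVP as at ωB97M-V/def2-TZVP.

How often such an estimate holds was counted on some computed cases of the class; for further cases it may hold less often.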